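What sits on and next to the reacting atoms of `[BH3-:4][NH3+:7].FC(F)(F)c1ccc(C[CH:5]=[O:2])cc1>>[BH2:4][NH2:7].FC(F)(F)c1ccc(C[CH2:5][OH:2])cc1`? In the amine borane, B4 and N7 are joined to each other. B4 bears H4 and two other hydrogens and carries the formal negative charge. N7 bears H7 and two other hydrogens and carries the formal positive charge. In the aldehyde, C5 is double-bonded to O2 and bears one hydrogen, and its remaining neighbour is a methylene carbon. That methylene links C5 to a six-membered benzene ring, with a trifluoromethyl group para to the methylene. O2 has no neighbour but C5.

As drawn, from left to right, this step is a transfer of two hydrogens from an amine borane to a carbonyl group.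

Which bonds have to change? Two bonds break, H7-N7 and B4-H4. Two bonds form, H7-O2 and H4-C5. The labels pair them up: H7 goes from N7 to O2, and H4 goes from B4 to C5. C5-O2 drops to a single bond in the same step.

Which parts of the aldehyde stay out of these changes? The methylene carbon, the benzene ring and the trifluoromethyl group keep all their bonds as drawn, and the hydrogen already on C5 stays there.

What is new in the products? C5 now bears two hydrogens and O2 bears the former H7, which makes the aldehyde a primary alcohol. B4 and N7 each bear two hydrogens, and neither atom carries a formal charge as drawn.

Both barriers are electronic energies in the gas phase, counted from the complex of the two partners, on geometries from B3LYP-D3(BJ)/def2-SVP. The barriers here count from the complex to which the two molecules first bind: at M06-2X/def2-TZVP it lies 12.5 kcal/mol below them, and from them the barrier would read -1.9 kcal/mol, a negative number.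

Between M06-2X/def2-TZVP and ωB97M-V/def2-TZVP this step's barrier moves by +2.3 kcal/mol: from 10.6 kcal/mol to 12.9 kcal/mol. For that change the class's median is +2.3 kcal/mol over 155 steps computed alike; eight of ten lie between +1.7 kcal/mol and +2.9 kcal/mol; this step lies inside that span. What to allow for on a next step of this class computed alike: 0.6 kcal/mol around the barrier at M06-2X/def2-TZVP with the class's median added, as in eight of ten or more of these steps. For this step the sum is 12.9 kcal/mol and the barrier at ωB97M-V/def2-TZVP 12.9 kcal/mol: 0.0 kcal/mol apart, within the allowance; taken as it is, the barrier at M06-2X/def2-TZVP misses that at ωB97M-V/def2-TZVP by 2.3 kcal/mol; this step is itself among the 155 steps counted.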